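`CC[C:4](C)=[N+:9]=[N-:2].COC[N:7]=[CH2:5]`

Good morning, everyone. Look at the ring of five atoms in which the bonds change: C4, N9 and N2 come from one molecule, and N7 and C5 come from the other. Here is the reaction as drawn, with those labels on the atoms: `CC[C:4](C)=[N+:9]=[N-:2].COC[N:7]=[CH2:5]>>CC[C@:4]1(C)[N:9]=[N:2][N:7](COC)[CH2:5]1`.

Read the left-hand side with me. In `CC[C:4](C)=[N+:9]=[N-:2]` you see a chain of three atoms, C4, N9 and N2, with a positive formal charge on N9 and a negative formal charge on N2. C4 carries a methyl group and an ethyl group. In `[CH2:5]=[N:7]COC` you see a double bond between N7 and C5. C5 is a methylene end, and N7 bears a chain that holds an ether oxygen. As drawn, from left to right, this step is a 1,3-dipolar cycloaddition of a diazo compound to an imine.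

Now the right-hand side. Two bonds form, C4-C5 and N2-N7, and you can trace the new ring with your finger: C4 to N9, N9 to N2, N2 to N7, N7 to C5, and C5 back to C4. Count the ring in the drawn molecule: five atoms, three of them nitrogen and two of them carbon. C4-N9 drops to a single bond, and so does C5-N7. N7 keeps its chain, and C4 keeps its methyl and ethyl groups.

You need two conventions for what comes next. Barriers are counted from the complex of the two partners; unless something else is named they are given in electronic energy, in the gas phase, at B3LYP-D3(BJ)/def2-SVP. Also, the charges are IAO charges and the bond orders are of Wiberg's kind, in the IAO basis.

Now follow the path from the reactant end, and keep your eye on C4-C5 and N2-N7. At 26% of the stretch of the path in which the bonds change the electronic energy at B3LYP-D3(BJ)/def2-SVP in the gas phase is 11.6 kcal/mol above the complex of the two partners, with C4-C5 at 2.32 Å (bond order 0.20), N2-N7 at 2.45 Å (0.12).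

Where does the transition state lie? The transition state lies at 41% of the stretch of the path in which the bonds change.

How high is it? In the calculation the climb comes out as a 14.5 kcal/mol barrier in electronic energy above the complex of the two partners at B3LYP-D3(BJ)/def2-SVP in the gas phase, alongside a 15.1 kcal/mol barrier in electronic energy above the complex of the two partners at ωB97M-V/def2-TZVP//B3LYP-D3(BJ)/def2-SVP in the gas phase.

And how far have the two forming bonds come at that point? The two forming bonds have made 33% of their change in bond order at the transition state, on average: by that measure (under 40% early, over 60% late) it is early; where it lies on the way, in per cent of the stretch, is another measure.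

The path runs in one stage.

Now turn to C4-C5 and N2-N7 once more. At 98% of the stretch of the path in which the bonds change the electronic energy at B3LYP-D3(BJ)/def2-SVP in the gas phase is 19.7 kcal/mol below the complex of the two partners, with C4-C5 at 1.56 Å (bond order 0.97), N2-N7 at 1.47 Å (1.00). At 98% of that stretch the path is not yet at its end: the energy there lies 5.4 kcal/mol above the minimum at the product end of the path. The calculation gives a reaction energy of -25.1 kcal/mol in electronic energy between the minima at the two ends of the path at B3LYP-D3(BJ)/def2-SVP in the gas phase.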